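We write the step on the board: `CC(C)C(=O)N(C[CH:1]=[CH2:3])c1nc(C)co1.Fc1ccc(cc1)[C:4]#[N+:2][O-:5]>>o1c(nc(C)c1)N(C[C@@H:1]1[O:5][N:2]=[C:4](c2ccc(F)cc2)[CH2:3]1)C(C(C)C)=O`. C3-C4 forms and C1-O5 forms, and no drawn bond breaks outright. C3-C1 becomes single and C4-N2 drops to a double bond. As drawn, the step is a cycloaddition of a nitrile oxide to a terminal alkene.

Now the neighbours. In the substrate, C3 is the terminal methylene, and C1 bears the methylene group that links it to the amide nitrogen. That nitrogen also carries an isobutyryl group and a methyl oxazole ring. In the fluorophenyl nitrile oxide, C4 bears the fluorophenyl ring and N2 stands between C4 and O5. The product holds a new five-membered ring. OrbMol v2 (a neural network potential) supplied both geometries and energies. The potential was built to copy ωB97M-V with def2-TZVPD. A small network taught on similar steps at the potential's target DFT level corrected both geometries and energies.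

How long are the new bonds at the transition state? We read 2.19 Å for C3-C4 and 2.30 Å for C1-O5 at the saddle point. In the product ring we have a C3-C4 separation of 1.51 Å at the end of the path and C1-O5 at 1.45 Å at the product end.

Next we want bond orders, and a note on terms comes with them: bond orders (Wiberg) and charges were computed with GFN2-xTB. How far has each bond come at the saddle point? The new bonds show C3-C4 with a bond order of 0.26 at the saddle and C1-O5 with a bond order of 0.18. For the remaining bonds we find C3-C1 with a bond order of 1.70, C4-N2 with a bond order of 2.05 and N2-O5 with a bond order of 1.39.

Which partner gives electrons? The substrate has given up electron density at the saddle point, and the fluorophenyl nitrile oxide has taken up electron density at the transition state.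

Now the energies: the scale is gas-phase electronic energy, from the isolated molecules. How high is the barrier? The computation shows a barrier that comes to 10.0 kcal/mol. And where does the step end? The step comes with an energy of reaction of -55.0 kcal/mol between the isolated, relaxed molecules of both sides. The barrier comes from a single initial conformer.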